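`C[N+:2](C)([C@H:8](c1cc(F)cc(F)c1)[CH:5]=[CH2:6])[O-:1]`

N2 carries a formal positive charge and four groups: two methyl groups, O1 with a formal negative charge, and C8. C8 bears a hydrogen, a phenyl ring with two fluorine atoms, and C5, and C5 is joined by a double bond to the methylene end C6. O1 and C6 are not yet bonded on this side of the step.

The step as drawn is `C[N+:2](C)([C@H:8](c1cc(F)cc(F)c1)[CH:5]=[CH2:6])[O-:1]>>C[N:2](C)[O:1][CH2:6]/[CH:5]=[CH:8]/c1cc(F)cc(F)c1`.

On the right, O1 is bonded to C6 and N2 has parted from C8. C6-O1 forms and C8-N2 breaks. C5-C8 rises to a double bond, and C6-C5 drops to a single bond.

The step drawn here, read from left to right, is a [2,3]-Meisenheimer rearrangement of an allylic amine oxide.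

The saddle point and the minima on both sides were optimised at B3LYP-D3(BJ)/def2-SVP in the gas phase. Every other level here is a single point on those structures.

How high is the barrier at the geometry's own level? Unless something else is named, an energy here is an electronic energy at B3LYP-D3(BJ)/def2-SVP in the gas phase, and a barrier is counted from the reactant at its lowest located minimum. For the passage from the amine oxide through this saddle point, the calculation gives a barrier in electronic energy above the reactant at its lowest located minimum at B3LYP-D3(BJ)/def2-SVP in the gas phase that comes to 6.1 kcal/mol.

What does a second basis set give with the same functional? That single point yields a barrier in electronic energy above the reactant at its lowest located minimum at B3LYP-D3(BJ)/6-31G(d)//B3LYP-D3(BJ)/def2-SVP in the gas phase that comes to 7.0 kcal/mol.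

And a second functional on the geometry's basis set? Here the calculation arrives at a barrier in electronic energy above the reactant at its lowest located minimum at PBE0-D3(BJ)/def2-SVP//B3LYP-D3(BJ)/def2-SVP in the gas phase that comes to 8.3 kcal/mol.

What remains when functional and basis set both differ? This single point yields a barrier in electronic energy above the reactant at its lowest located minimum at ωB97X-D/6-311+G(d,p)//B3LYP-D3(BJ)/def2-SVP in the gas phase that comes to 12.3 kcal/mol.

Now the reaction energies. For the amine oxide going over to the product, the geometry's own level gives a reaction energy of -18.6 kcal/mol in electronic energy between the separate, relaxed molecules of the two sides at B3LYP-D3(BJ)/def2-SVP in the gas phase. The second basis set yields a reaction energy of -17.7 kcal/mol in electronic energy between the separate, relaxed molecules of the two sides at B3LYP-D3(BJ)/6-31G(d)//B3LYP-D3(BJ)/def2-SVP in the gas phase. The second functional yields a reaction energy of -18.0 kcal/mol in electronic energy between the separate, relaxed molecules of the two sides at PBE0-D3(BJ)/def2-SVP//B3LYP-D3(BJ)/def2-SVP in the gas phase. The single point with both differences yields a reaction energy of -14.0 kcal/mol in electronic energy between the separate, relaxed molecules of the two sides at ωB97X-D/6-311+G(d,p)//B3LYP-D3(BJ)/def2-SVP in the gas phase.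

How far does each barrier stand from the one at the geometry's own level? Beginning with the basis set, in electronic energy in the gas phase, the change from B3LYP-D3(BJ)/def2-SVP to B3LYP-D3(BJ)/6-31G(d)//B3LYP-D3(BJ)/def2-SVP moves the barrier, counted from the reactant at its lowest located minimum, by 1.0 kcal/mol, which counts as about the same.

Turning to the second functional, in electronic energy in the gas phase, the change from B3LYP-D3(BJ)/def2-SVP to PBE0-D3(BJ)/def2-SVP//B3LYP-D3(BJ)/def2-SVP raises the barrier, counted from the reactant at its lowest located minimum, by 2.3 kcal/mol.

Where functional and basis set both differ, in electronic energy in the gas phase, the change from B3LYP-D3(BJ)/def2-SVP to ωB97X-D/6-311+G(d,p)//B3LYP-D3(BJ)/def2-SVP raises the barrier, counted from the reactant at its lowest located minimum, by 6.3 kcal/mol.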